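`CC(=O)O[C:3]1=[CH:8][CH:2]=[CH:6][C@H:5]1[SiH3:9]`

Bonds to make and break: Si9-C6 forms and Si9-C5 breaks. That carries the silyl group from one ring carbon to its neighbour. In the same step, C5-C3 rises to a double bond and C2-C8 rises to a double bond, while C6-C2 drops to a single bond and C8-C3 drops to a single bond. The whole change, labelled: `CC(=O)O[C:3]1=[CH:8][CH:2]=[CH:6][C@H:5]1[SiH3:9]>>CC(=O)O[C:3]1=[CH:5][C@H:6]([SiH3:9])[CH:2]=[CH:8]1`.

The reactant, `CC(=O)OC1=CC=C[C@H]1[SiH3]`, is an acetate ester built on a five-membered carbon ring with two double bonds in the ring. With labels it is `CC(=O)O[C:3]1=[CH:8][CH:2]=[CH:6][C@H:5]1[SiH3:9]`. Note to self: the labels do not run in numerical order, so walk the ring once. C3 carries the acetoxy group through the ester oxygen and is double-bonded to C8. C8 is joined to C2, C2 is double-bonded to C6, C6 is joined to C5, and C5 is bonded back to C3. C5 is the saturated ring carbon, with one hydrogen and the silyl group, and Si9 carries three hydrogens. C8, C2 and C6 have one hydrogen each.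

C5 has two ring neighbours: C3, with the acetoxy group, and C6, with a hydrogen. The silyl group goes to C6.

The product, `CC(=O)OC1=C[C@H]([SiH3])C=C1`, labelled `CC(=O)O[C:3]1=[CH:5][C@H:6]([SiH3:9])[CH:2]=[CH:8]1`, is an isomer of the reactant and again an acetate ester on a five-membered carbon ring with two ring double bonds. C6 is now the saturated ring carbon, with one hydrogen and the silyl group. C5 keeps its hydrogen and sits between C3 and C6. The acetoxy group stays on C3.

43 reactions that we have computed ourselves make up a card of this reaction's class: each, as drawn, a [1,5]-sigmatropic shift of a silyl group around a cyclopentadiene ring, each with a path that joins its two ends; all of them are computed here along the path that moves the silyl group from the saturated ring carbon to the neighbouring ring carbon on the side away from the ring's other group, and start from a 5-(dimethylsilyl)cyclopentadiene with a group at position 1, a 5-silylcyclopentadiene with a group at position 1 or a 5-(trimethylsilyl)cyclopentadiene with a group at position 1. A barrier counts from the minimum at the reactant end of the path; all energies are electronic, at ωB97M-V/def2-TZVP//B3LYP-D3(BJ)/def2-SVP in the gas phase. The card's median barrier is 12.8 kcal/mol, and eight of ten of its barriers lie between 12.3 kcal/mol and 14.3 kcal/mol. With each member left out in turn, the median of the others misses its barrier by 0.7 kcal/mol on the mean and comes within two kcal/mol for 91% of them. Made without this reaction, the estimate is 12.8 kcal/mol. Calculated, the barrier is 12.7 kcal/mol. Against the card's middle eight tenths this barrier lies inside the span. The estimate is 0.1 kcal/mol too high; this miss is smaller than the card's mean error, 0.7 kcal/mol. At the saddle point, Si9-C6: between 2.14 Å and 2.20 Å in eight of ten of the card's reactions, 2.15 Å by the card's estimate, 2.16 Å in the calculation; Si9-C5: between 2.14 Å and 2.19 Å in eight of ten of the card's reactions, 2.16 Å by the card's estimate, 2.16 Å in the calculation. As judged by how far its bonds have changed, the saddle point is central.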